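`C[c:1]1[n:4][cH:8][cH:9][n:2][n:5]1.CC[C:11](C)=[CH2:3]`

C1-C11 and C9-C3 are the two bonds to be made here, and no bond has to be broken outright in `C[c:1]1[n:4][cH:8][cH:9][n:2][n:5]1.CC[C:11](C)=[CH2:3]>>CC[C@@:11]1(C)[C@:1]2(C)[N:4]=[CH:8][C@@H:9]([N:2]=[N:5]2)[CH2:3]1`. The step drawn here, read from left to right, is a Diels-Alder reaction of an azine with an alkene.

The azine is `C[c:1]1[n:4][cH:8][cH:9][n:2][n:5]1`, a six-membered ring of three nitrogens and three carbons. Going round it from C1, one meets N4, C8, C9, N2 and N5, and then C1 again. C1 carries a methyl group, and C8 and C9 carry one hydrogen each. C1 and C9 stand across the ring from each other, with two atoms between them on either side: N4 and C8 on one side, N5 and N2 on the other. The alkene is `[CH2:3]=[C:11](C)CC`. Its double bond runs between C3, a methylene end with two hydrogens, and C11, which carries a methyl group and an ethyl group.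

As drawn, C11 bonds to the methyl-bearing C1, and the methylene end C3 bonds to C9. C11-C3 drops to a single bond. In the ring, C1-N5, N2-C9, C1-N4 and C8-C9 each drop to a single bond, while N5-N2 and N4-C8 each rise to a double bond. The product is bicyclic: C1 and C9 are now bridgeheads joined by three bridges of two atoms each, namely C11 and C3, N4 and C8, and N5 and N2. C1 now bears its methyl group, N4, N5 and C11; C11 bears its methyl and ethyl groups, C1 and C3; C9 bears its hydrogen, C8, N2 and C3.

Gas phase, electronic energies, barriers from the separated molecules; the geometries come from B3LYP-D3(BJ)/def2-SVP. 30.1 kcal/mol at B3LYP/def2-SVP, 18.4 kcal/mol at B3LYP-D3(BJ)/def2-SVP: this step's barrier moves by -11.7 kcal/mol between the two. Its class, 221 steps computed alike, has a median of -10.9 kcal/mol for that change, with eight of ten from -12.2 kcal/mol to -9.5 kcal/mol: this step lies inside that span. For a next step of this class computed alike: add the class's median to the barrier at B3LYP/def2-SVP and allow for 1.4 kcal/mol: so near the sum came to the barrier at B3LYP-D3(BJ)/def2-SVP in eight of ten or more of these steps. For this step the sum is 19.2 kcal/mol and the barrier at B3LYP-D3(BJ)/def2-SVP 18.4 kcal/mol: 0.8 kcal/mol apart, within the allowance.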